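Look at the reacting atoms and at what sits on them in this reaction: `C[S@:5]([CH2:7][CH:4]=[CH2:9])=[N:3]C(=O)c1ccc([N+](=O)[O-])cc1>>C[S:5][N:3](C(=O)c1ccc([N+](=O)[O-])cc1)[CH2:9][CH:4]=[CH2:7]`. As drawn, from left to right, this step is a [2,3] rearrangement of an allyl sulfilimine to an N-allyl sulfenamide. What is on sulfur? In the reactant, S5 carries three partners: a methyl group, the methylene carbon C7 of an allyl group, and N3, to which it is drawn with a double bond. The drawing also gives S5 a stereo mark. What is on nitrogen? Besides S5, N3 carries a para-nitrobenzoyl group, bound through its carbonyl carbon. The allyl chain runs from C7 to C4, a carbon with one hydrogen, and on to C9, a methylene end joined to C4 by a double bond. Now you turn to the right-hand side. Which bonds must change? C9-N3 forms, and C7-S5 breaks. Along the chain, C4-C7 rises to a double bond and C9-C4 drops to a single bond. The sulfur-nitrogen bond, drawn double on the left, is drawn single on the right. What does the product look like around these atoms? N3 has three partners, all through single bonds: S5, the carbonyl carbon and C9. S5 has two partners, the methyl group and N3, and bears no stereo mark. C7 is the methylene end of the allyl group, bound to C4 alone among the heavy atoms. The structures are the gas-phase ones throughout, and a solvent model is laid on them in single-point calculations; the level is B3LYP-D3(BJ)/def2-SVP throughout, and the kind of energy is electronic; each barrier stands above the reactant at its lowest located minimum. For this step a barrier of 18.4 kcal/mol in a conductor-like polarizable continuum model of acetonitrile stands beside one of 17.6 kcal/mol in the SMD (solvation model based on density) continuum model of acetonitrile; that makes a shift of -0.8 kcal/mol. Among the steps counted for the class, 43 in all, the same change of model shifts the barrier by -0.7 kcal/mol in the median, and by -0.8 kcal/mol to -0.4 kcal/mol in eight of ten; this step is one of the counted; it lies at the lower edge of that span. When a further step of the class is taken up, take 0.7 kcal/mol off its barrier in the conductor-like model of acetonitrile to estimate the one in the SMD model of acetonitrile; the margin on that is 0.3 kcal/mol, the span's greatest distance from the median; what the margin covers is the shift's spread among the counted steps, not a model's error. Taking this step as the case, 18.4 kcal/mol less 0.7 kcal/mol is 17.7 kcal/mol, beside 17.6 kcal/mol computed in the SMD model of acetonitrile, so that 0.1 kcal/mol lies between the two, inside the margin; without the 0.7 kcal/mol of the rule the gap is 0.8 kcal/mol. On the same geometries the more reliable ωB97M-V/def2-TZVP puts this step's gas-phase barrier 11.0 kcal/mol higher than B3LYP-D3(BJ)/def2-SVP does.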